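Notes to self on this step, worked from the drawing.

At the reactant end of the path, every bond is still the one drawn on the left of this reaction: `CC(C)/[CH:4]=[S+:1]/[O-:2].C/[CH:3]=[CH:9]\c1ccco1>>CC(C)[C@H:4]1[S:1][O:2][C@H:9](c2ccco2)[C@@H:3]1C`. The step drawn here, read from left to right, is a 1,3-dipolar cycloaddition of a sulfine (a thiocarbonyl oxide) to an alkene.

Left partner first. C4 carries the isopropyl group and one hydrogen, and it is double-bonded to S1. S1 holds the formal positive charge and is joined to O2, which holds the formal negative charge. The three atoms run C4, S1, O2, and the two ends of that chain are C4 and O2.

Now the alkene. C3 carries a methyl group, C9 carries the furan ring, and a double bond joins the two.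

On the right of the arrow, the methyl-bearing carbon is tied to the isopropyl-bearing carbon, and the furan-bearing carbon is tied to oxygen. The drawn product has a ring of five atoms, in the order C4, S1, O2, C9, C3, with sulfur and oxygen as neighbours. Two bonds form: C4-C3 and O2-C9. C3-C9 drops to a single bond. C4-S1 drops to a single bond as well. The furan ring and the isopropyl group look the same on both sides of the arrow.

Two conventions for these notes. Unless something else is named, an energy here is an electronic energy at B3LYP-D3(BJ)/def2-SVP in the gas phase, and a barrier is counted from the complex of the two partners. By bond order is meant the Wiberg bond order in the IAO basis.

Now the atom pairs to watch, C4 with C3 and O2 with C9: 1% into the stretch of the path in which the bonds change, the electronic energy at B3LYP-D3(BJ)/def2-SVP in the gas phase stands at 9.9 kcal/mol above the complex of the two partners; C4-C3 is 2.67 Å long (bond order 0.07), O2-C9 is 2.72 Å long (0.04).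

Where does the transition state lie? The transition state comes at 39% of the stretch of the path in which the bonds change. Judged by how far the bond changes have come, the transition state is early. In its computed shape the reacting atoms form a ring of five atoms, and it is exo, with methyl as the reference group.

How high is the climb? In the calculation it comes out as an 18.1 kcal/mol barrier in electronic energy above the complex of the two partners at B3LYP-D3(BJ)/def2-SVP in the gas phase, and beside it stands a 27.2 kcal/mol barrier in electronic energy above the complex of the two partners at ωB97M-V/def2-TZVP//B3LYP-D3(BJ)/def2-SVP in the gas phase.

The path has a single stage.

Do C4-C3 and O2-C9 change together or one after the other? Along the path O2-C9 lags behind C4-C3. Taken bond by bond, C4-C3 is half changed at 41% of the stretch of the path in which the bonds change, and O2-C9 is half changed at 66% of that stretch.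

Which of the two new bonds has come further at the transition state? At the transition state, O2-C9 is less advanced than C4-C3.

Again the pairs C4 with C3 and O2 with C9: 98% into the stretch of the path in which the bonds change, the electronic energy at B3LYP-D3(BJ)/def2-SVP in the gas phase stands at 16.9 kcal/mol below the complex of the two partners; C4-C3 is 1.55 Å long (bond order 0.97), O2-C9 is 1.62 Å long (0.84).

At 98% of that stretch the path is not yet at its end: the energy there lies 13.1 kcal/mol above the minimum at the product end of the path. The calculation gives a -30.0 kcal/mol reaction energy in electronic energy between the minima at the two ends of the path at B3LYP-D3(BJ)/def2-SVP in the gas phase. The def2-SVP basis is too small for the bonds of oxidised sulfur. On the same geometries the more reliable ωB97M-V/def2-TZVP gives this step a reaction energy of -26.1 kcal/mol.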